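Question: for the rearrangement `N[C@H:3]1[O:6][C@:5]12CO2>>N[C:3](=[O:6])[C@H:5]1CO1`, which bonds change, what does the saddle point look like, and how high is the barrier?

Begin with the groups on the reacting atoms. In the reactant `N[C@H:3]1[O:6][C@:5]12CO2` the atoms C3, O6 and C5 make up a three-membered ring. C3 carries an amino group and the hydrogen H3. C5 is a spiro centre: it belongs to this ring and to a second three-membered ring, made of C5, a methylene carbon and another oxygen. In the product `N[C:3](=[O:6])[C@H:5]1CO1` that second ring is kept, C5 bears the former H3, and C3 is a carbonyl carbon bonded to the amino nitrogen, to O6 and to C5.

The list of changes can be read from the two drawings. C3-H3 breaks. O6-C5 breaks, which opens the ring. C5-H3 forms. C3-O6 rises to a double bond. The four reacting atoms H3, C3, O6 and C5 form a ring of four atoms at the saddle point, and the hydrogen changes its place between two neighbouring carbons.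

What would one expect from the structures alone? The forecaster reasoned that opening one of the two small rings at the spiro carbon should be cheap. It reasoned that the nitrogen lone pair would support positive character growing at C3 while O6 draws electron density to itself. The forecaster thought that the hydrogen would begin to shift only once C5 had become cationic, so it expected the ring-opening bond to be further advanced than the new bond to hydrogen. It expected a stretched carbon-oxygen distance and a carbon-hydrogen distance still above that of a normal bond. The forecaster argued that these helping groups should keep the barrier below what an unassisted rearrangement of this kind would need.

Now the geometry. The calculation gives O6-C5 measuring 1.37 Å in the reactant as the data set optimised it and C3-H3 measuring 1.09 Å. At the saddle point it gives 1.18 Å for C3-H3 and 2.40 Å for O6-C5 and 1.87 Å for C5-H3 at the transition state. On the ring-opening distance: the forecast of 2.05 Å for O6-C5 came out 0.35 Å too short. On the distance between the hydrogen and its new carbon: the forecast of 1.40 Å for C5-H3 came out 0.47 Å too short.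

How far has each bond come? A word on terms is needed: by bond order is meant the Wiberg bond order in the IAO basis, by charge the IAO charge, at B3LYP-D3(BJ)/def2-SVP on the data set's geometries. On the breaking bonds: O6-C5 has made 77% of its change in bond order at the transition state, and C3-H3 has made 23% of its change in bond order. For the new bond, C5-H3 has made 14% of its change in bond order. On the ring opening against the new bond to hydrogen: the blind forecast that O6-C5 would be further along than C5-H3 at the transition state holds: at the transition state, O6-C5 is further along than C5-H3. For the two breaking bonds, at the transition state, O6-C5 is further along than C3-H3. The carbonyl in the making shows a C3-O6 bond order of 1.34 at the transition state. Over all three, the three forming and breaking bonds have made 38% of their change in bond order on average, and the transition state is early.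

Where does the charge sit? For the oxygen the calculation gives O6 with a charge of -0.45 e in the reactant as the data set optimised it and O6 with a charge of -0.62 e at the transition state. For the carbon that bears the amino group it gives C3 with a charge of 0.12 e in the reactant as the data set optimised it and C3 with a charge of 0.26 e at the transition state. The spiro carbon appears as C5 with a charge of 0.38 e in the reactant as the data set optimised it and C5 with a charge of 0.33 e at the transition state.

Last, the energies, with their convention: the level is B97-D3/def2-mSVP in the gas phase and the energies are given in electronic energy, unless something else is named; a barrier is counted from the reactant as the data set optimised it. The saddle point and the energies at B97-D3/def2-mSVP come from the data set of Grambow, Pattanaik and Green, which checked that the motion of the imaginary mode fits the bonds that change and reports no path followed down from the saddle point; ours, on the data set's geometries, are the bond orders, the charges and any energy named at B3LYP-D3(BJ)/def2-SVP. The data set lists this step in the opposite direction: the side told here as the reactant is the one that it lists as the product, and the barrier told here is counted from the data set's own energies of the saddle point and of that side. For the climb the calculation gives a barrier of 49.2 kcal/mol in electronic energy at B97-D3/def2-mSVP in the gas phase (above the reactant as the data set optimised it). On this height: the blind forecast of 32.0 kcal/mol for the barrier in electronic energy at B97-D3/def2-mSVP in the gas phase (above the reactant as the data set optimised it) came out 17.2 kcal/mol too low. Between the two sides the calculation gives a reaction energy of -42.2 kcal/mol in electronic energy at B97-D3/def2-mSVP in the gas phase (between the two sides as the data set optimised them). For the way back it gives a reverse barrier of 91.4 kcal/mol in electronic energy at B97-D3/def2-mSVP in the gas phase (above the product as the data set optimised it).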